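`CC(C)(C)[C:3]1=[CH:7][CH2:4][O:8][S@:2](=O)[CH2:5]1`

Two bonds have to break: C5-S2 and C4-O8. That is what the drawn structures demand when `CC(C)(C)[C:3]1=[CH:7][CH2:4][O:8][S@:2](=O)[CH2:5]1` comes apart into `CC(C)(C)[C:3]([CH:7]=[CH2:4])=[CH2:5]` and `O=[S:2]=[O:8]`. The starting molecule is a six-membered ring in which S2 is joined to C5 and to O8, and O8 is joined to C4. C3 carries the tert-butyl group and is drawn with a double bond to C7. In the products C5-C3 rises to a double bond and C7-C4 rises to a double bond, while C3-C7 drops to a single bond. O8 stays on sulfur, and O8-S2 gains double-bond character.

What is known of the saddle point itself? There the reacting atoms form a ring of six atoms, and its shape is endo. It was located, like the minima on both sides, at B3LYP-D3(BJ)/def2-SVP in the gas phase. Every other level named below is a single point on those optimised structures.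

Before any energy is quoted, a sceptic asks what the number counts and from where. The convention is this: barriers are counted from the reactant at its lowest located minimum; unless something else is named they are given in electronic energy, in the gas phase, at B3LYP-D3(BJ)/def2-SVP.

The open questions are then plain. How far does the barrier of this one step depend on the level named beside it? Which way does each change of level go, and by how much?

Take the shifts in turn, beginning with the same functional in another basis set: going from B3LYP-D3(BJ)/def2-SVP to B3LYP-D3(BJ)/6-31G(d)//B3LYP-D3(BJ)/def2-SVP, in electronic energy in the gas phase, moves the barrier, counted from the reactant at its lowest located minimum, by 1.0 kcal/mol, which counts as about the same. Next comes another level with that second basis set: going from B3LYP-D3(BJ)/def2-SVP to M06-2X/6-31G(d)//B3LYP-D3(BJ)/def2-SVP, in electronic energy in the gas phase, raises the barrier, counted from the reactant at its lowest located minimum, by 8.7 kcal/mol. Then the two levels with the triple-zeta basis set. For one of them, going from B3LYP-D3(BJ)/def2-SVP to PBE0-D3(BJ)/def2-TZVP//B3LYP-D3(BJ)/def2-SVP, in electronic energy in the gas phase, raises the barrier, counted from the reactant at its lowest located minimum, by 1.9 kcal/mol. For the other, going from B3LYP-D3(BJ)/def2-SVP to ωB97X-D/def2-TZVP//B3LYP-D3(BJ)/def2-SVP, in electronic energy in the gas phase, raises the barrier, counted from the reactant at its lowest located minimum, by 4.0 kcal/mol.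

What are the barriers themselves, in the same order of levels? In the calculation, the barrier in electronic energy above the reactant at its lowest located minimum in the gas phase, always with the saddle point and the minima on both sides as optimised at B3LYP-D3(BJ)/def2-SVP, comes to 19.9 kcal/mol at B3LYP-D3(BJ)/def2-SVP, 18.9 kcal/mol at B3LYP-D3(BJ)/6-31G(d), 28.6 kcal/mol at M06-2X/6-31G(d), 21.8 kcal/mol at PBE0-D3(BJ)/def2-TZVP and 23.9 kcal/mol at ωB97X-D/def2-TZVP.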